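`Oc1ccc([C@H:5]([CH2:7][CH:9]=[CH2:3])[CH:6]=[CH2:2])cc1`

Two carbon-carbon bonds carry this rearrangement: C3-C2 forms between the two terminal methylene carbons, and C7-C5 breaks at the carbon that bears the hydroxyphenyl ring. Around them the double bonds move over. C9-C7 rises to a double bond and C5-C6 rises to a double bond, while C3-C9 drops to a single bond and C6-C2 drops to a single bond. The reactant `Oc1ccc([C@H:5]([CH2:7][CH:9]=[CH2:3])[CH:6]=[CH2:2])cc1` thereby becomes `Oc1ccc(/[CH:5]=[CH:6]/[CH2:2][CH2:3][CH:9]=[CH2:7])cc1`, in which C5 and C6 make up an alkene joined directly to the arene. At the transition state the reacting atoms form a ring of six atoms, in the chair shape.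

One saddle point, then, and one reactant. How high is the climb between them, and how does the quoted figure depend on the kind of energy in which it is expressed?

A convention has to be fixed before any figure is given: barriers are counted from the reactant at its lowest located minimum; unless something else is named they are given in electronic energy, in the gas phase, at ωB97M-V/def2-TZVP//B3LYP-D3(BJ)/def2-SVP. On that footing the calculation finds a barrier of 35.4 kcal/mol in electronic energy above the reactant at its lowest located minimum at ωB97M-V/def2-TZVP//B3LYP-D3(BJ)/def2-SVP in the gas phase. This is the bare figure, and the further kinds of energy are taken in turn from it.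

As for the vibrational ground level, going from electronic energy to electronic energy with zero-point energy at B3LYP-D3(BJ)/def2-SVP in the gas phase moves the barrier, counted from the reactant at its lowest located minimum, by 0.6 kcal/mol, which counts as about the same. The resulting figure is a barrier of 34.7 kcal/mol in electronic energy with zero-point energy above the reactant at its lowest located minimum at ωB97M-V/def2-TZVP//B3LYP-D3(BJ)/def2-SVP in the gas phase.

The enthalpy of activation is the difference in heat content between the saddle point and the reactant, that is, the electronic difference completed by the zero-point and thermal terms of both structures. For this step, going from electronic energy to enthalpy at B3LYP-D3(BJ)/def2-SVP in the gas phase lowers the barrier, counted from the reactant at its lowest located minimum, by 1.4 kcal/mol. The computed value is a barrier of 34.0 kcal/mol in enthalpy above the reactant at its lowest located minimum at ωB97M-V/def2-TZVP//B3LYP-D3(BJ)/def2-SVP in the gas phase.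

What does the free energy do to the figure? With all modes treated as harmonic, going from electronic energy to free energy (harmonic, 1 atm) at B3LYP-D3(BJ)/def2-SVP in the gas phase raises the barrier, counted from the reactant at its lowest located minimum, by 1.2 kcal/mol, and the step then shows a barrier of 36.6 kcal/mol in free energy (harmonic, 1 atm) above the reactant at its lowest located minimum at ωB97M-V/def2-TZVP//B3LYP-D3(BJ)/def2-SVP in the gas phase.

The standard state is the next choice to examine. With the other reference concentration the optimised structures yield a barrier of 36.6 kcal/mol in free energy (harmonic, 1 M) above the reactant at its lowest located minimum at ωB97M-V/def2-TZVP//B3LYP-D3(BJ)/def2-SVP in the gas phase.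

There remains the handling of the low modes. Under the alternative treatment, going from electronic energy to free energy (low modes after Grimme, 1 atm) at B3LYP-D3(BJ)/def2-SVP in the gas phase moves the barrier, counted from the reactant at its lowest located minimum, by 0.5 kcal/mol, which counts as about the same. Quoted in that form, the rearrangement has a barrier of 35.9 kcal/mol in free energy (low modes after Grimme, 1 atm) above the reactant at its lowest located minimum at ωB97M-V/def2-TZVP//B3LYP-D3(BJ)/def2-SVP in the gas phase.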